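`CC[C:7]#[N+:8][O-:1].COC[C:9]#[CH:6]>>CC[c:7]1[n:8][o:1][cH:6][c:9]1COC`

`FC(F)(F)[C:7]#[N+:8][O-:1].COC[C:9]#[CH:6]>>COC[c:9]1[c:7](C(F)(F)F)[n:8][o:1][cH:6]1`

Read from left to right, both reactions drawn here are of one class: each is a 1,3-dipolar cycloaddition of a nitrile oxide to an alkyne.

One change separates the two structures: the group on C7 of the nitrile oxide, ethyl in the ethyl member and trifluoromethyl in the trifluoromethyl member. Everything else is shared. In each nitrile oxide, C7 is triple-bonded to N8, N8 carries the formal positive charge, and N8 is singly bonded to O1, which carries the formal negative charge. The alkyne is the same molecule in both members: a terminal triple bond C9-C6, with hydrogen on C6 and a methoxymethyl group on C9. Two bonds form in both reactions, C7-C9 and O1-C6, and no drawn bond breaks. C7-N8 goes from triple to double, and so does C9-C6. The varied group sits directly on a reacting atom: C7 is one end of the new C7-C9 bond. Each product is an isoxazole, a ring of five atoms running O1, N8, C7, C9, C6, and it carries no formal charges. The ethyl member's product has ethyl on C7, and the trifluoromethyl member's has trifluoromethyl there. In both, the methoxymethyl group stands on C9 and hydrogen on C6.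

Both members' barriers are counted from the separated molecules; the level and the medium stay the same throughout: B3LYP-D3(BJ)/def2-SVP, in the gas phase; at 1.0 kcal/mol or less a gap counts as too close to call; one set of geometries, from B3LYP-D3(BJ)/def2-SVP, serves both kinds of energy, and the harmonic frequencies come from there too; to get the zero-point-corrected energy, the harmonic vibrations' zero-point energy is added to the electronic energy.

The ethyl member's barrier stands at 8.4 kcal/mol and the trifluoromethyl member's at 7.7 kcal/mol in electronic energy, a gap of 0.7 kcal/mol: too close to call.

In the zero-point-corrected energy one finds a barrier of 9.4 kcal/mol for the ethyl member and of 8.3 kcal/mol for the trifluoromethyl member; between the two lies a gap of 1.1 kcal/mol, the trifluoromethyl member being the lower.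

The ethyl member's barrier moves by +1.0 kcal/mol from electronic energy to the zero-point-corrected energy, the trifluoromethyl member's by +0.6 kcal/mol; the gap between the two, counted as the trifluoromethyl member's barrier less the ethyl member's, changes from -0.7 kcal/mol to -1.1 kcal/mol, by 0.4 kcal/mol.

With 182 pairs of 139 reactions of this class counted, a single barrier moves by a median of 0.6 kcal/mol, the gap of a pair by a median of 0.1 kcal/mol, signs left aside; eight of ten gaps stay within 0.3 kcal/mol; of the 99 pairs whose gap is called in electronic energy, the order in the zero-point-corrected energy is the same in 97, the reverse in none and too close to call in 2; the count takes in this pair too.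

Where a further pair of the class comes in, the gap in the zero-point-corrected energy is usually found within 0.3 kcal/mol of the gap in electronic energy; against a gap's 0.1 kcal/mol, a barrier's own median move is 0.6 kcal/mol: twice as much or more; these numbers leave aside how near the harmonic treatment comes to the truth.

With 0.4 kcal/mol, the move of this pair's gap lies beyond the allowance of 0.3 kcal/mol; the order of the two is too close to call in electronic energy and called in the zero-point-corrected energy, with the trifluoromethyl member the lower.

How often such an estimate holds was counted on some computed cases of the class; for further cases it may hold less often.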